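What could the forecaster see? The forecaster saw the structures, the bonds that change, the level, the medium and what was asked, and it saw no number of the calculation. You get the same view: `COc1ccc([Se@@:3]([CH2:2][CH3:4])=[O:1])cc1>>[CH2:4]=[CH2:2].COc1ccc([Se:3][OH:1])cc1`. Read the left side with me. Se3 carries the oxygen O1, an aryl ring with a methoxy group para to selenium, and an ethyl group joined through C2. C4 is the end carbon of that ethyl group, and it holds H4. Which bonds must change? H4 moves from C4 to O1, C2-Se3 breaks, Se3-O1 drops to a single bond, and C4-C2 rises to a double bond. On the right you find ethylene, made of C2 and C4, beside the aryl selenium unit whose O1 now carries the former H4.

The step drawn here, read from left to right, is a selenoxide syn elimination.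

How high should the climb be? The forecaster reasoned that a plain ethyl group would give an alkene with no substituent and no help at the transition state. The forecaster argued that the methoxy group would donate into selenium and make it a slightly poorer leaving group. It expected that donation to raise the barrier. It assumed a further cost from freezing the ethyl rotation into the cyclic arrangement. The forecaster inferred a figure for the barrier from these points. And the geometry? The forecaster expected C2-Se3 to be stretched at the transition state and H4-O1 to be part way in. Both should sit roughly midway between their reactant and product values, and the forecaster concluded that the transition state would be central.

Now turn to the calculation, and fix the convention for energies: barriers are counted from the reactant at its lowest located minimum; unless something else is named they are given in free energy (low modes after Grimme, 1 atm), in the gas phase, at ωB97M-V/def2-TZVP//B3LYP-D3(BJ)/def2-SVP. What kind of point are we climbing to? The optimised structure has a single imaginary frequency of 1076i cm-1. Over that point the molecule faces a barrier in free energy (low modes after Grimme, 1 atm) above the reactant at its lowest located minimum at ωB97M-V/def2-TZVP//B3LYP-D3(BJ)/def2-SVP in the gas phase that comes to 24.0 kcal/mol. The blind forecast of 25.0 kcal/mol for the barrier in free energy (low modes after Grimme, 1 atm) above the reactant at its lowest located minimum at ωB97M-V/def2-TZVP//B3LYP-D3(BJ)/def2-SVP in the gas phase was 1.0 kcal/mol too high, which counts as a hit. What about the two sides as separate molecules? The step as drawn carries a reaction energy of -7.4 kcal/mol in free energy (low modes after Grimme, 1 atm) between the separate, relaxed molecules of the two sides at ωB97M-V/def2-TZVP//B3LYP-D3(BJ)/def2-SVP in the gas phase.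

Now the bonds, one at a time. Take the bond to selenium: C2-Se3 at 2.00 Å at the reactant end of the path, then C2-Se3 at 2.50 Å at the transition state. The forecast of 2.35 Å for C2-Se3 was 0.15 Å too short, which counts as a hit. Next comes the new bond to oxygen, with H4-O1 at 1.30 Å, then H4-O1 at 0.98 Å at the product end of the path. The blind forecast of 1.35 Å for H4-O1 at the transition state was 0.05 Å too long, which counts as a hit. The bond that the hydrogen leaves shows H4-C4 at 1.10 Å at the reactant end of the path, then H4-C4 at 1.32 Å at the transition state. How do the reacting atoms lie at that point? You find an angle H4-C4-C2-Se3 of 3° at the transition state.

Lengths alone leave open how far each bond has come, and for that you need a definition: the bond orders are of Wiberg's kind, in the IAO basis and the charges are IAO charges, at B3LYP-D3(BJ)/def2-SVP. At the transition state you can read a bond order of 0.40 for H4-O1 at the transition state, a bond order of 0.50 for H4-C4 and a bond order of 0.44 for C2-Se3. The carbon-carbon bond stands at a bond order of 1.37 for C4-C2. What about the charges on the atoms at the two ends of the selenium-oxygen unit? Selenium has 1.08 e on Se3 at the reactant end of the path, then 0.72 e on Se3 at the transition state. Oxygen has -0.88 e on O1 at the reactant end of the path, then -0.71 e on O1 at the transition state.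

What moves in the mode that carries the molecule across? H4-O1 makes up 53% of the stretching of the three forming and breaking bonds in the imaginary mode; H4-C4 makes up 47% of the stretching of the three forming and breaking bonds in the imaginary mode; C2-Se3 makes up 0% of the stretching of the three forming and breaking bonds in the imaginary mode. And how do the bonds run along the path? Along the path the bonds change in one stage, and along the path H4-C4 and H4-O1 change together.

So where does the transition state stand? H4-O1 has made 47% of its change in bond order at the transition state; H4-C4 has made 49% of its change in bond order; C2-Se3 has made 48% of its change in bond order. On average the three forming and breaking bonds stand at 48% of their change in bond order. The calculation assigns a synchronicity of 0.99 at the transition state. H4-O1, H4-C4 and C2-Se3 are about equally far along at the transition state. The blind forecast that the transition state would be central holds: the transition state is central.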